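Begin with what is drawn, the methyl member: `C/[CH:8]=[CH:1]/[CH:6]=[CH2:9].C[C:5]#[C:7]C#N>>C[C@@H:8]1[CH:1]=[CH:6][CH2:9][C:5](C)=[C:7]1C#N`. You see a methyl group on the diene end C8 and a bare methylene end at C9. On the alkyne, C7 carries the cyano group and C5 carries a methyl group. Which bonds must form? Two of them, C9-C5 and C8-C7, and the product `C[C:5]1=[C:7](C#N)[C@H:8](C)[CH:1]=[CH:6][CH2:9]1` is a ring of six carbons. Now read the rest of the ring: C6-C1 rises to a double bond, while C1-C8 and C9-C6 each drop to a single bond and C5-C7 drops from a triple to a double bond.

What is changed in the second member? One group, on C8: the diene is now `C=C/C=C/SC`, with a methylthio group in the place of the methyl group. You will notice that this group sits directly on an atom that gains a bond.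

What should that do? The forecaster reasoned that a methyl group would be a mild donor to the diene. It reasoned that the sulfur lone pair would conjugate directly into the diene and donate more strongly. The forecaster expected electron transfer from diene to alkyne to be easier with sulfur on C8. The forecaster concluded that the methylthio diene would have the lower barrier, and it judged how wide that gap would be.

The level is ωB97M-V/def2-TZVP//B3LYP-D3(BJ)/def2-SVP in the gas phase, the energies are given in electronic energy and a barrier is counted from the separated molecules, unless something else is named. As for the direction, the blind forecast that the methylthio member would have the lower barrier holds: the barrier in electronic energy above the separated molecules at ωB97M-V/def2-TZVP//B3LYP-D3(BJ)/def2-SVP in the gas phase for the methylthio member, 20.7 kcal/mol, is lower than that for the methyl member, 22.1 kcal/mol. The blind forecast of 3.0 kcal/mol for the gap by which the methylthio member would lie below the other, both barriers taken in electronic energy above the separated molecules at ωB97M-V/def2-TZVP//B3LYP-D3(BJ)/def2-SVP in the gas phase, came out 1.6 kcal/mol too large, which counts as a hit. Going from the methyl group to the methylthio group on C8, the barrier in electronic energy above the separated molecules at ωB97M-V/def2-TZVP//B3LYP-D3(BJ)/def2-SVP in the gas phase of the methylthio member lies 1.4 kcal/mol below that of the methyl member.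

Now you look inside each transition state. The bond orders are of Wiberg's kind, in the IAO basis and the charges are IAO charges, at B3LYP-D3(BJ)/def2-SVP. Start with the bond at the changed carbon, C8-C7. In the calculation, C8-C7 at the transition state of the methyl member, 2.66 Å, is shorter than that bond at the transition state of the methylthio member, 2.75 Å. And what sits on that carbon? There, the charge on C8 at the transition state of the methylthio member, -0.24 e, is more negative than that at the transition state of the methyl member, -0.06 e. Now turn to the remaining reacting atoms: the two members are about the same in the C9-C5 distance, the charge on C9, the charge on C5 and the charge on C7, all at the transition state. How do the two new bonds compare within each member? C9-C5 is further along than C8-C7 at the transition state of the methyl member, and C9-C5 is further along than C8-C7 at the transition state of the methylthio member. Where on the path does the saddle point stand? The transition state is early in both members.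

Where does the step end? The reaction energy in electronic energy between the separate, relaxed molecules of the two sides at ωB97M-V/def2-TZVP//B3LYP-D3(BJ)/def2-SVP in the gas phase for the methyl member, -63.1 kcal/mol, and that for the methylthio member, -64.0 kcal/mol, are about the same. Beside all this, you have a second pair of barriers to look at: the barrier in electronic energy above the separated molecules at B3LYP-D3(BJ)/def2-SVP in the gas phase for the methylthio member, 12.3 kcal/mol, is lower than that for the methyl member, 14.8 kcal/mol.

And the C8-C7 distance at the transition state, how does it go with the barrier?

In this pair the lower barrier in electronic energy above the separated molecules at ωB97M-V/def2-TZVP//B3LYP-D3(BJ)/def2-SVP in the gas phase goes with the longer C8-C7 distance at the transition state.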